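Which bonds have to be made and broken to turn the left-hand molecule into the right-hand one in `CC[C@@H:1](C)[NH:5][CH:3]=[O:2]>>[H]/[N:5]=[CH:3]/[O:2][C@H:1](C)CC`?

C1-O2 has to be made and C1-N5 has to be broken. The bonds that change in this step: a carbon-oxygen bond forms, a carbon-nitrogen bond breaks, a carbon-nitrogen single bond becomes a double bond and a carbon-oxygen double bond becomes a single bond; the members of its class, steps that start from one molecule, drawn from two public data sets and recomputed here, share this pattern. Membership goes by the changing bonds and by which of them share an atom, not by what else the molecule bears; the largest member has 10 non-hydrogen atoms.

Let us take the reactant slowly, straight from the drawing. It is a formamide with a secondary butyl group on nitrogen. The formyl carbon C3 carries one hydrogen, a double bond to O2 and a single bond to N5. N5 bears one hydrogen and is joined to C3 and C1. C1 is a stereocentre: beside N5 it bears one hydrogen, a methyl group and an ethyl group. O2 and C1 stand at the two ends of the chain O2, C3, N5, C1, with no bond between them in the reactant. At the saddle point the reacting atoms form a ring of four atoms: C1, O2, C3 and N5. In this one step, N5-C3 rises to a double bond and C3-O2 drops to a single bond. The product is a formimidate, an ester of the imidic acid: O2 now links C1 to C3, C3 bears its hydrogen, O2 and the double bond to N5, and N5 bears a hydrogen, drawn on the side of that double bond opposite O2.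

Both barriers count from the minimum at the reactant end of the path, at B3LYP-D3(BJ)/def2-SVP, with geometries and harmonic frequencies of that level, as an ideal gas at 298.15 K and 1 atm; in this class one molecule passes through the saddle point. To reach a free energy of activation the electronic barrier is corrected for zero-point energy, for thermal enthalpy and, through minus the temperature times its change, for entropy. This step has an electronic barrier of 68.5 kcal/mol; in free energy it stands at 66.3 kcal/mol: a correction of -2.2 kcal/mol. Among 111 steps of this class the correction runs from -3.1 kcal/mol to -1.1 kcal/mol in four cases of five, with -2.3 kcal/mol as its median; the step told here lies inside that range. With only the electronic barrier of a further step in hand: take off 2.3 kcal/mol, keep 1.2 kcal/mol as margin; at least four of five counted steps lay inside. 68.5 kcal/mol less 2.3 kcal/mol leaves 66.2 kcal/mol; computed: 66.3 kcal/mol; the gap, 0.1 kcal/mol, lies inside the margin.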